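Start from the drawing: `C1CO[B:8]([CH3:5])O1.C1CC1[C:6](=[O:9])[OH:1]>>[CH4:5].C1CO[B:8]([O:9][C:6](C2CC2)=[O:1])O1`. The forecaster thought first of the methyl group on boron. The forecaster reasoned that a methyl carbon would be the worst carbon to protonate, since it would have no way to bear negative charge. The forecaster judged B8-C5 to be short and strong. The forecaster assumed that B8-C5 would have to lengthen in concert with the forming C5-H1. The two ring oxygens should make B8 only moderately eager for O9, yet B8 should still accept that oxygen readily. The forecaster argued that a boron-oxygen bond would be much stronger than a boron-methyl bond, and it thought that this gain should drive the step. The cyclopropyl group was thought to be a spectator. The forecaster reasoned that one cyclic transition state should couple the proton transfer and the boron-oxygen bond making through the carboxylate frame. The forecaster concluded that the climb should be the one expected for cleaving an unactivated boron-carbon bond with a weak acid.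

The forecaster reasoned that a strongly exothermic step should pull the transition state toward the reactant side, and it reasoned that the reluctant methyl carbon should push it toward the product side. The forecaster concluded that these two pulls would balance in a central structure. The forecaster expected B8-C5 to be stretched from its normal length, and it expected H1-O1 to be stretched too, with H1 standing between O1 and C5.

Now the calculation. The step drawn here, read from left to right, is a protonolysis of a carbon-boron bond by a carboxylic acid through a six-membered ring. Partner A is `[CH3:5][B:8]1OCCO1`, which bears C5 and B8, and partner B is `[O:9]=[C:6]([OH:1])C1CC1`, which bears O1, C6, H1 and O9. B8-O9 and C5-H1 form, while B8-C5 and H1-O1 break. C6-O9 drops to a single bond and O1-C6 rises to a double bond. The six atoms B8, O9, C6, O1, H1 and C5 make up the ring of the transition state.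

For the energies, here the level is ωB97M-V/def2-TZVP//B3LYP-D3(BJ)/def2-SVP in the gas phase, energies are told in electronic energy and a barrier is measured from the complex of the two partners, save where something else is named. Across the step the calculation finds a reaction energy of -10.5 kcal/mol in electronic energy between the minima at the two ends of the path at ωB97M-V/def2-TZVP//B3LYP-D3(BJ)/def2-SVP in the gas phase. Getting the partners into shape is the next question. The electronic distortion energy of partner B at B3LYP-D3(BJ)/def2-SVP in the gas phase, 36.1 kcal/mol, is smaller than that of partner A, 54.3 kcal/mol. The 54.3 kcal/mol of electronic energy to distort partner A, the 36.1 kcal/mol of electronic energy to distort partner B and the electronic interaction energy of -69.4 kcal/mol between them add up to the barrier of 21.0 kcal/mol in electronic energy above the separated molecules at B3LYP-D3(BJ)/def2-SVP in the gas phase. The step itself faces a barrier that comes to 35.2 kcal/mol in electronic energy above the complex of the two partners at ωB97M-V/def2-TZVP//B3LYP-D3(BJ)/def2-SVP in the gas phase. The blind forecast of 30.0 kcal/mol for the barrier in electronic energy above the complex of the two partners at ωB97M-V/def2-TZVP//B3LYP-D3(BJ)/def2-SVP in the gas phase lies 5.2 kcal/mol under the calculated value.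

Now the geometry of the saddle point, which has a single imaginary frequency of 1232i cm-1. The bond to the methyl group goes from B8-C5 at 1.56 Å at the reactant end of the path to B8-C5 at 1.84 Å at the transition state. The forecast of 1.95 Å for B8-C5 is 0.11 Å longer than the calculated value and counts as a hit. On the acid side the path runs from H1-O1 at 0.99 Å at the reactant end of the path to H1-O1 at 1.28 Å at the transition state. The forecast of 1.30 Å for H1-O1 is 0.02 Å longer than the calculated value and counts as a hit. The new bonds in the optimised saddle structure stand at B8-O9 at 1.52 Å and C5-H1 at 1.36 Å. The finished products have B8-O9 at 1.38 Å at the product end of the path and C5-H1 at 1.10 Å. The motion over the top belongs to the hydrogen: of the stretching of the four forming and breaking bonds in the imaginary mode, H1-O1 makes up 52%, and of the stretching of the four forming and breaking bonds in the imaginary mode, C5-H1 makes up 46%.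

How far has each bond come at the top? The bond orders are of Wiberg's kind, in the IAO basis and the charges are IAO charges, at B3LYP-D3(BJ)/def2-SVP. The bond order of B8-O9 at the transition state, 0.73, is larger than that of C5-H1, 0.38, and the bond order of H1-O1 at the transition state, 0.38, is smaller than that of B8-C5, 0.57. B8-O9 stands at 71% of its change in bond order at the transition state, and B8-C5 stands at 44% of its change in bond order. H1-O1 stands at 49% of its change in bond order, and C5-H1 stands at 39% of its change in bond order. The four forming and breaking bonds have made 51% of their change in bond order on average. The blind forecast that the transition state would be central holds: the saddle point is central.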